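In `O=[C:2]=[C:5](Cl)/[CH:1]=[CH:4]\[CH:6]=[CH2:9]>>O=[C:2]1[CH2:9][CH:6]=[CH:4][CH:1]=[C:5]1Cl`, the one bond to be made is C2-C9, and none has to be broken outright. As drawn, from left to right, this step is a six-electron ring closure of a dienylketene to a cyclohexa-2,4-dienone. The reactant is an open chain of six carbons. At one end stands the ketene carbon C2, doubly bonded to oxygen and to C5, and C5 carries the chlorine atom and a single bond to C1. The double bond C1-C4 is drawn cis, and C4 is joined by a single bond to C6. At the other end, C6 is doubly bonded to C9, a methylene end. As C2-C9 closes, C5-C1 rises to a double bond and C4-C6 rises to a double bond; C2-C5, C1-C4 and C6-C9 each drop to a single bond. New in the product is a six-membered ring, with C2 a carbonyl carbon bonded to C9, now a ring methylene. Gas phase, electronic energies, barriers from the reactant at its lowest located minimum; the geometries come from B3LYP-D3(BJ)/def2-SVP. From B3LYP/def2-SVP to B3LYP-D3(BJ)/def2-SVP this step's barrier goes from 8.5 kcal/mol to 6.9 kcal/mol: by -1.6 kcal/mol. That move has a median of -2.0 kcal/mol in its class (115 steps computed alike) and runs from -3.6 kcal/mol to -1.0 kcal/mol in eight of ten: this step lies inside that span. The barrier at B3LYP-D3(BJ)/def2-SVP of a next step computed alike is estimated by its barrier at B3LYP/def2-SVP with the class's median added, give or take 1.6 kcal/mol: of the steps counted, eight of ten or more bear that out. This step itself: 8.5 kcal/mol at B3LYP/def2-SVP against 6.9 kcal/mol at B3LYP-D3(BJ)/def2-SVP, 1.6 kcal/mol apart; with the median added 6.5 kcal/mol, 0.4 kcal/mol apart: within the allowance. This step is one of the 115 steps counted.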